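`CC[C:2]#[C:7][CH2:8][B:1](OC)OC.FC[CH:6]=[O:5]`

Six atoms form the ring in which the bonds change: B1, C8, C7, C2, C6 and O5. They come from two molecules in this reaction: `CC[C:2]#[C:7][CH2:8][B:1](OC)OC.FC[CH:6]=[O:5]>>CC[C:2](=[C:7]=[CH2:8])[C@@H:6](CF)[O:5][B:1](OC)OC`. As drawn, from left to right, this step is a propargylboration of an aldehyde, in which the far end of the triple bond takes the carbonyl carbon over a ring of six.

Check the drawing atom by atom. In `CC[C:2]#[C:7][CH2:8][B:1](OC)OC` the boron B1 carries two methoxy groups and the methylene carbon C8. C8 is bonded to C7, and C7 is joined by a triple bond to C2, which bears the ethyl group. In the aldehyde `[O:5]=[CH:6]CF`, C6 is doubly bonded to O5 and carries the fluoromethyl group. The drawing demands that C2-C6 forms, that B1-O5 forms and that C8-B1 breaks: two bonds form and one breaks. It is C2, and not C7, that reaches C6. In the same drawing C7-C8 rises to a double bond, C2-C7 drops from triple to double, and O5-C6 drops to a single bond. In the product `[CH2:8]=[C:7]=[C:2](CC)[C@@H:6](CF)[O:5][B:1](OC)OC`, C7 stands between two double bonds, C2 holds the ethyl group and C6, and O5 links C6 to B1. Boron keeps its two methoxy groups on both sides of the arrow.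

Energies and bond orders need stated terms, and a sceptic asks for them. The setting, unless another is named: electronic energy, B3LYP-D3(BJ)/def2-SVP, the gas phase, with a barrier measured from the complex of the two partners. Bond orders are Wiberg bond orders in the IAO basis.

Where does the transition state lie? 52% of the stretch of the path in which the bonds change lies before the transition state. How far have the bonds themselves come by then? The three forming and breaking bonds have made 38% of their change in bond order at the transition state, on average: by that measure (under 40% early, over 60% late) it is early; where it lies on the way, in per cent of the stretch, is another measure. And how long are C2-C6, B1-O5 and C8-B1 at a point on this stretch? The point at 50% of the stretch of the path in which the bonds change has an electronic energy at B3LYP-D3(BJ)/def2-SVP in the gas phase of 10.4 kcal/mol above the complex of the two partners, with 2.28 Å for C2-C6 (bond order 0.26), 1.59 Å for B1-O5 (0.64), 1.72 Å for C8-B1 (0.70). How high is the barrier, then? In the calculation the climb comes out as a 10.4 kcal/mol barrier in electronic energy above the complex of the two partners at B3LYP-D3(BJ)/def2-SVP in the gas phase. Beside it stands a 13.5 kcal/mol barrier in electronic energy above the complex of the two partners at ωB97M-V/def2-TZVP//B3LYP-D3(BJ)/def2-SVP in the gas phase.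

Which of the two new bonds, C2-C6 or B1-O5, has come further at the transition state? B1-O5 is further along than C2-C6 at the transition state. And does C8-B1 keep pace with B1-O5 there? At the transition state, B1-O5 is further along than C8-B1. Do B1-O5 and C8-B1 change together, or one after the other? Along the path B1-O5 changes before C8-B1. B1-O5 reaches half of its change at 41% of the stretch of the path in which the bonds change, and C8-B1 reaches half of its change at 67% of that stretch. Where does C2-C6 stand in that count? C2-C6 reaches half of its change at 63% of that stretch. Along the path the bonds change in one stage.

What remains of C8-B1 at the last point worth checking? The point at 97% of the stretch of the path in which the bonds change has an electronic energy at B3LYP-D3(BJ)/def2-SVP in the gas phase of 19.0 kcal/mol below the complex of the two partners, with 1.57 Å for C2-C6 (bond order 0.92), 1.39 Å for B1-O5 (1.04), 2.39 Å for C8-B1 (0.10). The path goes on beyond the point at 97% of that stretch: the energy there is still 19.5 kcal/mol above the minimum at the product end of the path. The calculation gives a -38.5 kcal/mol reaction energy in electronic energy between the minima at the two ends of the path at B3LYP-D3(BJ)/def2-SVP in the gas phase.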